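Read from the drawing, `O=[C:3](O)[O:2][C:1]1(O)C[NH:7]1>>O=[C:3](O)[NH:7]C[C:1](O)=[O:2]` has a hydroxyl group, the ester oxygen O2 and the ring nitrogen N7 on C1, and O2 stands next to the carbonyl carbon C3. A carbon-nitrogen bond forms, a carbon-nitrogen bond breaks, a carbon-oxygen bond breaks and a carbon-oxygen single bond becomes a double bond: this step and the other members of its class, steps that start from one molecule, taken from two public data sets and computed anew, share this pattern of bonds. In the steps of one class the same bonds change and the same ones share an atom; the members have at most 10 non-hydrogen atoms.

The reactant, `O=[C:3](O)[O:2][C:1]1(O)C[NH:7]1`, is a monoester of carbonic acid, and its alcohol part is a three-membered ring made of C1, N7 and a methylene carbon. C1 is the ring carbon that bears a hydroxyl group besides O2. N7 is a secondary amine nitrogen with one hydrogen, bonded to C1 and to the methylene carbon. C3 bears a carbonyl oxygen and a hydroxyl group besides O2. O2 links C3 to C1 by two single bonds. In the step N7-C3 forms, C3-O2 breaks and N7-C1 breaks, which opens the three-membered ring. C1-O2 rises to a double bond. At the saddle point N7, C3, O2 and C1 form a ring of four atoms. The product, `[O:2]=[C:1](O)C[NH:7][C:3](=O)O`, has the carboxyl group of C3 on N7, and C1 is now a carboxylic acid carbon with O2 as its carbonyl oxygen.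

The two barriers are taken from the minimum at the reactant end of the path; one level serves throughout, B3LYP-D3(BJ)/def2-SVP in the gas phase, for geometries and harmonic frequencies too; in this class one molecule passes through the saddle point. A barrier with zero-point energy is the electronic barrier plus the change in the energy that vibrations retain at absolute zero. This step's barrier: 33.1 kcal/mol in electronic energy, 31.4 kcal/mol with zero-point energy; the correction is -1.7 kcal/mol. Among 123 steps of this class the correction runs from -2.9 kcal/mol to -1.2 kcal/mol in four cases of five, with -1.9 kcal/mol as its median; the step told here lies inside that range. An estimate for a further step of the class: its electronic barrier with 1.9 kcal/mol taken off, give or take 1.0 kcal/mol; at least four counted steps in five bear that out. 33.1 kcal/mol less 1.9 kcal/mol leaves 31.2 kcal/mol; computed: 31.4 kcal/mol; the gap, 0.2 kcal/mol, lies inside the margin.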